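Let us start with what the forecaster could see, and what it could not. It had the drawn structures, the list of bonds that change, and the questions asked. It had no number from any calculation.

What do the structures say? The starting molecule is `[H]/N=[C:6](/C#[N:5])[O:4][CH:1]=[O:7]`. The formyl carbon C1 carries H1 and O7 and is joined through O4 to C6. C6 also carries an imine nitrogen and a cyano group, and the nitrogen of that cyano group is N5. Count round with me: H1, C1, O4, C6, the cyano carbon, N5. That makes a ring of six atoms. Across it N5-H1 forms, C1-H1 breaks and O4-C1 breaks. What leaves is carbon monoxide, `[C-]#[O+]`, and what stays is drawn with separated charges, `N=[C+][C+]([NH-])[O-]`.

How did the forecaster go on from there? The forecaster reasoned that a cyano nitrogen would be a poor taker of hydrogen, since its triple bond would have to be partly given up. It argued that C6 already holds an imine double bond, so that the electrons set free at O4 could not settle easily. The forecaster expected a charge-separated product and therefore a strongly uphill step. It thought that the formyl bond to hydrogen would be reasonably strong, and that carbon monoxide would pay back its stability only once the link to O4 was largely gone. From all this the forecaster expected a high barrier and a late transition state. It pictured the hydrogen as already on its way to N5, with its old bond expected to be clearly stretched and its new bond expected to be close to made.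

Now to the calculation. What does the saddle point look like? The calculation gives 1.21 Å for N5-H1 and 1.48 Å for C1-H1 and 2.16 Å for O4-C1 at the transition state. For the starting lengths you can set beside these C1-H1 at 1.11 Å at the reactant end of the path and O4-C1 at 1.38 Å. The new bond to hydrogen ends as N5-H1 at 1.01 Å at the product end of the path. The saddle point has a single imaginary frequency of 697i cm-1, and of the stretching of the three forming and breaking bonds in the imaginary mode, C1-H1 makes up 60%.

How far has each bond come? A word on the measure: bond orders are Wiberg bond orders in the IAO basis and charges are IAO charges, at B3LYP-D3(BJ)/def2-SVP. By that measure O4-C1 has made 77% of its change in bond order at the transition state, whereas N5-H1 has made 55% of its change in bond order. For the two bonds to hydrogen, N5-H1 and C1-H1 are about equally far along at the transition state. As for the course of events, the path runs in one stage, and along the path C1-H1 lags behind O4-C1. The charges tell you where the electrons of the departing link collect: the calculation finds O4 with a charge of -0.31 e at the reactant end of the path and then O4 with a charge of -0.47 e at the transition state.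

How high is the climb? The convention comes before the number: what follows is electronic energy at M06-2X/def2-TZVP on geometries from B3LYP-D3(BJ)/def2-SVP in the gas phase wherever nothing else is named, with each barrier counted from the minimum at the reactant end of the path. The calculation gives a 51.2 kcal/mol barrier in electronic energy above the minimum at the reactant end of the path at M06-2X/def2-TZVP//B3LYP-D3(BJ)/def2-SVP in the gas phase. For the step as a whole it gives a reaction energy of 36.3 kcal/mol in electronic energy between the minima at the two ends of the path at M06-2X/def2-TZVP//B3LYP-D3(BJ)/def2-SVP in the gas phase.

That leaves the guesses, one at a time. On the height of the climb, the blind forecast of 52.0 kcal/mol for the barrier in electronic energy above the minimum at the reactant end of the path at M06-2X/def2-TZVP//B3LYP-D3(BJ)/def2-SVP in the gas phase came out 0.8 kcal/mol too high, which counts as a hit. On the place of the saddle point along the path, the blind forecast that the transition state would be late holds: the saddle point is late. On the new bond to hydrogen, the blind forecast of 1.25 Å for N5-H1 at the transition state came out 0.04 Å too long, which counts as a hit. On the old one, the forecast of 1.40 Å for C1-H1 came out 0.08 Å too short, which counts as a hit.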